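How far along its path does the saddle point of this step lie, and where does that place it among steps of its own kind?

Let us begin at the reactant end of the path, before any bond has started to change. Written out, the step is `C[c:3]1[n:6][cH:11][cH:1][n:4][n:5]1.FC(F)(F)[CH:10]=[CH2:2]>>C[C@@:3]12[N:6]=[CH:11][C@@H:1]([N:4]=[N:5]1)[C@H:10](C(F)(F)F)[CH2:2]2`.

The step drawn here, read from left to right, is a Diels-Alder reaction of an azine with an alkene.

At the reactant end there are two separate molecules. The azine `C[c:3]1[n:6][cH:11][cH:1][n:4][n:5]1` is a six-membered ring of three nitrogen atoms and three carbon atoms. Walk round it from the carbon that bears the methyl group: C3, then N6, C11, C1, N4, N5, and back to C3. The alkene `FC(F)(F)[CH:10]=[CH2:2]` has two carbon atoms joined by a double bond. C2 is a methylene end, and C10 carries one hydrogen and the trifluoromethyl group.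

Now look at the reacting atoms. On the ring they are C3 and C1, with two ring atoms between them on either side: N6 and C11 on one side, N5 and N4 on the other. C3 bears the methyl group and has the nitrogen atoms N5 and N6 as its ring neighbours. C1 bears a hydrogen and has N4 and C11 as its ring neighbours.

Two bonds form. C3-C2 forms between the methyl-bearing ring carbon and the methylene end of the alkene. C1-C10 forms between the ring carbon with the hydrogen and the alkene carbon with the trifluoromethyl group.

No bond breaks in this step, and every atom of both molecules stays in the product; the other changes are changes of bond order. C2-C10 drops to a single bond. In the ring, C3-N5 drops to a single bond, and so do N4-C1, C3-N6 and C11-C1. N5-N4 rises to a double bond, and N6-C11 rises to a double bond.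

The product `C[C@@:3]12[N:6]=[CH:11][C@@H:1]([N:4]=[N:5]1)[C@H:10](C(F)(F)F)[CH2:2]2` has two bridgehead carbons, C3 and C1, linked by three bridges of two atoms each: N5 and N4, N6 and C11, C2 and C10. C3 keeps its methyl group, C1 its hydrogen, and C10 its trifluoromethyl group.

At B3LYP-D3(BJ)/def2-SVP in the gas phase: electronic energies, counted from the complex of the two partners; a bond's progress is the share made of its change in Wiberg bond order between the path's two ends.

The barrier comes to 22.0 kcal/mol, the reaction energy to -10.9 kcal/mol.

The saddle point in numbers: C3-C2 2.12 Å (bond order 0.40) and C1-C10 2.13 Å (bond order 0.40).

42%: so far, on the mean, the two forming bonds have come at the saddle point; over 210 steps of the class, computed alike, the median is 42%, and the middle eight tenths run from 39% to 44%: this step lies inside that span.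

Of these steps the half with a reaction energy of -7.0 kcal/mol or under has its saddle points at a median of 41%, the other half at 43%: in this class the bonds have come less far at the saddle points of the more downhill steps; this step is of the more downhill half.

Its class beside two others computed alike, in the order of their median reaction energies; each gives that median and the median of how far the bonds have come at the saddle points: a Diels-Alder reaction with an alkyne as the dienophile, 78 steps: -54.9 kcal/mol, 29%; a loss of carbon dioxide from a beta-lactone ([2+2] cycloreversion to an alkene), 142 steps: -14.7 kcal/mol, 59%; this step's class, 210 steps: -7.0 kcal/mol, 42%.

On a next step of this step's class allow for 3 points to either side of the class's median: eight of ten or more of its steps lie within that; less far the more downhill that next step is. At the more reliable ωB97M-V/def2-TZVP the median reaction energy for this step's class would be about -13 kcal/mol in place of -7.0 kcal/mol.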